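`CC(C)c1c(c(ccc1)C(C)C)NC([NH:5][c:6]1nc2[c:9]([n:1]1-[c:4]1[c:7]([CH3:3])ncc[cH:8]1)[cH:2]ccc2)=O`

The part that moves is the pyridine ring, which hangs from N1 of the benzimidazole by the single bond N1-C4. `CC(C)c1c(c(ccc1)C(C)C)NC([NH:5][c:6]1nc2[c:9]([n:1]1-[c:4]1[c:7]([CH3:3])ncc[cH:8]1)[cH:2]ccc2)=O` The urea on C6 carries a benzene ring with isopropyl groups on both carbons beside its nitrogen. What happens here is the passage of two linked aromatic rings through one plane. Of the four atoms beside the axis, C6 bears a nitrogen substituent, C9 belongs to a fused ring, C7 bears a methyl group and C8 bears a hydrogen. OrbMol v2 (a neural network potential) provided both geometries and energies. At the transition state C6 faces C8 and C9 faces C7. Only this passage was computed, not the one that brings C6 past C7.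

The forecaster began at the start, placing the rings close to perpendicular, because the methyl group and the urea nitrogen both resisted coplanarity, while a weak attraction between the urea hydrogen and the face of the pyridine tilted this a little. It judged the drawn passage the easier of the pair, since the methyl group avoided the urea and each bulky group met a smaller partner. Even so, it saw clashes on both edges at once, the methyl group on C7 pressing against H2 and N5 with its hydrogen pressing against H8, and it took the first as the main cost. It reasoned that the five-membered ring splayed its substituents outward, which opened both gaps and kept the barrier well below that of a comparable biaryl of six-membered rings, and that bending at N1 and C4, along with ring buckling, relieved further strain. It added a small cost for the urea, which it supposed held an internal hydrogen bond to the ring nitrogen and so left N5 less free to move aside. It set aside lost conjugation, as the perpendicular start had none and the flat form gained only slightly.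

What does the passage cost? Values are gas-phase electronic energy, measured from the starting minimum. The computation shows a 28.2 kcal/mol barrier. A single starting conformer underlies the barrier. On the barrier the forecaster gave 18.0 kcal/mol, which is 10.2 kcal/mol too low.

How far does the pyridine ring turn? The twist about N1-C4 reads 10° at the transition state, against about 65° at the start and about 80° at the end. The torsion C6-N1-C4-C7 is -177° at the saddle point. The guess for the twist at the start, 78°, lay about 13° too wide. The potential approximates ωB97M-V in def2-TZVPD.

Which contacts mark the saddle point? Where C6 passes C8, N5···H8 closes to 2.07 Å at the transition state. On the edge where C9 faces C7, the closest contact at the transition state is H2···H3 at 1.90 Å.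

What happens at the axis itself? N1-C4 comes to 1.45 Å in the transition state, against 1.42 Å at the start and 1.42 Å at the end. At the start the angle N1-C4-C7 is 121°, at the saddle point 127°, at the end 119°.

How do the two ends of the passage compare? The end minus the start comes to 0.8 kcal/mol, and the two count as level.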